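`Fc1ccc([C:5]#[N+:2][O-:9])cc1.FC(F)(F)[C:3]#[CH:6]>>Fc1ccc(-[c:5]2[n:2][o:9][cH:6][c:3]2C(F)(F)F)cc1`

`Fc1ccc([C:5]#[N+:2][O-:9])cc1.CS[C:3]#[CH:6]>>CS[c:3]1[c:5](-c2ccc(F)cc2)[n:2][o:9][cH:6]1`

As drawn, from left to right, either reaction is a 1,3-dipolar cycloaddition of a nitrile oxide to an alkyne.

One group changes between the two drawings, and it sits on C3: the trifluoromethyl member carries a trifluoromethyl group there, and the methylthio member carries a methylthio group, joined to C3 through its sulfur. The nitrile oxide is the same molecule in each reaction: a para-fluorophenyl ring on C5, C5 triple-bonded to N2, and N2 bonded to O9, with a formal plus charge on N2 and a formal minus charge on O9. The partner in each case is a terminal alkyne, with C3 triple-bonded to C6 and a hydrogen on C6. Two bonds form, C5-C3 and O9-C6, and no bond breaks as drawn. The triple bonds C5-N2 and C3-C6 each become a bond of the new ring. C3 is one end of the new bond C5-C3, so the changed group stands directly on a reacting atom. Each product is an isoxazole, a ring of five atoms running O9, N2, C5, C3, C6, with the para-fluorophenyl ring on C5, the changed group on C3 and the hydrogen on C6.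

Two barriers that lie 1.0 kcal/mol or less apart count as too close to call; every barrier below is an electronic energy at B3LYP-D3(BJ)/def2-SVP; the energies in both media rest on the geometries optimised in the gas phase; the zero of both barriers is the separated molecules.

In the gas phase the barrier is 6.7 kcal/mol for the trifluoromethyl member and 9.5 kcal/mol for the methylthio member: the two lie 2.8 kcal/mol apart, and the trifluoromethyl member has the lower barrier.

In a conductor-like polarizable continuum model of toluene the calculation gives 7.8 kcal/mol for the trifluoromethyl member and 10.6 kcal/mol for the methylthio member; between the two lies a gap of 2.8 kcal/mol, the trifluoromethyl member being the lower.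

The trifluoromethyl member's barrier moves by +1.1 kcal/mol from the gas phase to the conductor-like model of toluene, the methylthio member's by +1.1 kcal/mol; the gap, the methylthio member's barrier less the trifluoromethyl member's, stays at +2.8 kcal/mol: unchanged to the tenth.

For the 244 pairs counted in this class, which 171 reactions make up, by size, the median move is 1.1 kcal/mol for a barrier and 0.2 kcal/mol for a gap, and eight gaps of ten move by 0.5 kcal/mol or less; where the gap is called in the gas phase, in 130 pairs, the order holds in the conductor-like model of toluene in 116, turns in none and is too close to call in 14; this pair is one of those counted.

Where a further pair of the class comes in, take the gap in the gas phase as the estimate of the gap in the conductor-like model of toluene, usually to within 0.5 kcal/mol; the barriers themselves move at least twice as far: 1.1 kcal/mol in the median against 0.2 kcal/mol; what is counted is what the change of medium does to a pair's gap, not the error of the continuum model.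

The gap of this pair moves by 0.0 kcal/mol, which lies within the 0.5 kcal/mol that covers eight cases of ten; the order of the two holds, with the trifluoromethyl member the lower in the gas phase as in the conductor-like model of toluene.

How often such an estimate holds was counted on some computed cases of the class; for further cases it may hold less often.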